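Notes to self, starting from the drawing: `C/[CH:2]=[S+:4]/[O-:6].C=CC(=O)[CH:9]=[CH2:7]>>C=CC(=O)[C@H:9]1[C@H:2](C)[S:4][O:6][CH2:7]1`. On the sulfur partner, C2 carries a methyl group and one hydrogen and is double-bonded to S4. S4 bears the formal plus charge, and O6, joined to S4, bears the formal minus, so C2, S4 and O6 make a three-atom chain with a charge pair at its sulfur-oxygen end. On the ketone, C9 and C7 are the two carbons of one vinyl group: C7 is the terminal methylene, and C9 is the carbon joined to the carbonyl. On the other side of that carbonyl stands a second vinyl group, which carries no labels and comes through into the product as drawn, as does the carbonyl itself.

The product as drawn settles which ends meet: C2 is joined to C9, and O6 is joined to C7. So C2-C9 forms and O6-C7 forms, two new bonds, one at each end of the chain. C2-S4 drops to a single bond, and C9-C7 drops to a single bond. The sulfur-oxygen bond is drawn single on both sides. The product has a five-membered ring, running C9, C2, S4, O6, C7 and back to C9, with sulfur and oxygen as neighbours. The formal charges on S4 and O6 are gone from the drawing of the product. C2 keeps its methyl group, C9 keeps the carbonyl with its second vinyl group, and both carbons are stereocentres in the product as drawn. At the transition state the reacting atoms form a ring of five atoms, and the arrangement is exo, with the ketone's carbonyl group s-trans to the reacting C9-C7 double bond.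

Each number in a solvent rests on single points at the gas-phase geometries, in electronic energy at B3LYP-D3(BJ)/def2-SVP, and is set against the gas phase; the barrier is counted from the complex of the two partners; up to 0.5 kcal/mol counts as about the same. The calculation gives this step a barrier of 12.9 kcal/mol in the gas phase. In acetonitrile the conductor-like model raises the barrier by 0.4 kcal/mol and SMD lowers it by 0.2 kcal/mol: both count as about the same as in the gas phase. In toluene the conductor-like model raises the barrier by 0.2 kcal/mol and SMD lowers it by 0.1 kcal/mol: both count as about the same as in the gas phase. In the conductor-like model the barrier comes out about the same in acetonitrile and in toluene: 0.2 kcal/mol apart. Charges are IAO charges. The labelled atoms are C2, S4 and O6 of the chain and C7 and C9 of the vinyl group, and at them C2-C9 forms, O6-C7 forms, C2-S4 drops to a single bond and C9-C7 drops to a single bond. At the transition state the labelled atoms bear 0.52 e less charge, signs aside, than at the reactant end of the path. Of every 100 steps computed alike whose labelled atoms bear over 0.10 e less charge, signs aside, at the transition state, acetonitrile in the conductor-like model lowers the barrier in 31, leaves it about the same in 35 and raises it in 34: this step is one of the 35 with about the same barrier; in SMD acetonitrile leaves this step's barrier about the same. Oxidised sulfur needs a larger basis than def2-SVP. This step's gas-phase barrier is better taken from ωB97M-V/def2-TZVP, which on the same geometries gives 21.3 kcal/mol.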